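Bonds to make and break, read off `C=C/[CH:1]=[C:6](OC(C)C)\[CH:9]=[CH:4]/[CH3:5]>>C=C[CH2:1]/[C:6](OC(C)C)=[CH:9]\[CH:4]=[CH2:5]`: H5-C1 forms, H5-C5 breaks. As drawn, from left to right, this step is a [1,5]-sigmatropic hydrogen shift. H5 starts on the methyl carbon C5 at one end of the chain and ends on C1, the carbon that carries the vinyl group. The chain between them runs C5, C4, C9, C6, C1, with the isopropoxy group on C6. In the drawing, C5-C4 rises to a double bond, C9-C6 rises to a double bond, C4-C9 drops to a single bond and C6-C1 drops to a single bond.

Open questions: how high is the saddle point above the reactant, what is the energy gap between reactant and product, and how far do these numbers differ from one level to another? The saddle point and the minima on both sides were optimised at B3LYP-D3(BJ)/def2-SVP, and every other level here is a single point on those geometries.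

What follows is electronic energy at B3LYP-D3(BJ)/def2-SVP in the gas phase, with each barrier counted from the reactant at its lowest located minimum, wherever nothing else is named. Getting H5 across takes a barrier of 39.1 kcal/mol above the reactant at its lowest located minimum, in electronic energy at B3LYP-D3(BJ)/def2-SVP in the gas phase. The step carries a 4.5 kcal/mol reaction energy between the reactant and the product, each at its lowest located minimum, in electronic energy at B3LYP-D3(BJ)/def2-SVP in the gas phase.

Now the same basis set with the dispersion term taken away. The climb comes out as a barrier of 41.4 kcal/mol above the reactant at its lowest located minimum, in electronic energy at B3LYP/def2-SVP//B3LYP-D3(BJ)/def2-SVP in the gas phase. Alongside it stands a 4.4 kcal/mol reaction energy between the reactant and the product, each at its lowest located minimum, in electronic energy at B3LYP/def2-SVP//B3LYP-D3(BJ)/def2-SVP in the gas phase. At B3LYP-D3(BJ)/def2-SVP, in electronic energy, the D3(BJ) dispersion term lowers the barrier, counted from the reactant at its lowest located minimum, by 2.3 kcal/mol.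

Next, keep the dispersion term and swap the basis set. The calculation now shows a barrier of 40.0 kcal/mol above the reactant at its lowest located minimum, in electronic energy at B3LYP-D3(BJ)/6-31G(d)//B3LYP-D3(BJ)/def2-SVP in the gas phase. Next to that comes a 4.6 kcal/mol reaction energy between the reactant and the product, each at its lowest located minimum, in electronic energy at B3LYP-D3(BJ)/6-31G(d)//B3LYP-D3(BJ)/def2-SVP in the gas phase. In electronic energy in the gas phase, the change from B3LYP-D3(BJ)/def2-SVP to B3LYP-D3(BJ)/6-31G(d)//B3LYP-D3(BJ)/def2-SVP moves the barrier, counted from the reactant at its lowest located minimum, by 0.9 kcal/mol: the two values count as about the same.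

Another functional now, back on the original basis set. The calculation returns a barrier of 39.8 kcal/mol above the reactant at its lowest located minimum, in electronic energy at ωB97X-D/def2-SVP//B3LYP-D3(BJ)/def2-SVP in the gas phase. The energy gap is a 2.9 kcal/mol reaction energy between the reactant and the product, each at its lowest located minimum, in electronic energy at ωB97X-D/def2-SVP//B3LYP-D3(BJ)/def2-SVP in the gas phase. In electronic energy in the gas phase, the change from B3LYP-D3(BJ)/def2-SVP to ωB97X-D/def2-SVP//B3LYP-D3(BJ)/def2-SVP moves the barrier, counted from the reactant at its lowest located minimum, by 0.7 kcal/mol: the two values count as about the same.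

Same functional, other basis set. Here the climb is a barrier of 40.3 kcal/mol above the reactant at its lowest located minimum, in electronic energy at ωB97X-D/6-311+G(d,p)//B3LYP-D3(BJ)/def2-SVP in the gas phase. Beside it goes a 1.7 kcal/mol reaction energy between the reactant and the product, each at its lowest located minimum, in electronic energy at ωB97X-D/6-311+G(d,p)//B3LYP-D3(BJ)/def2-SVP in the gas phase. In electronic energy in the gas phase, the change from B3LYP-D3(BJ)/def2-SVP to ωB97X-D/6-311+G(d,p)//B3LYP-D3(BJ)/def2-SVP raises the barrier, counted from the reactant at its lowest located minimum, by 1.2 kcal/mol.

One level remains. It yields a barrier of 41.1 kcal/mol above the reactant at its lowest located minimum, in electronic energy at M06-2X/6-31G(d)//B3LYP-D3(BJ)/def2-SVP in the gas phase. For the energy gap, note a 3.1 kcal/mol reaction energy between the reactant and the product, each at its lowest located minimum, in electronic energy at M06-2X/6-31G(d)//B3LYP-D3(BJ)/def2-SVP in the gas phase. In electronic energy in the gas phase, the change from B3LYP-D3(BJ)/def2-SVP to M06-2X/6-31G(d)//B3LYP-D3(BJ)/def2-SVP raises the barrier, counted from the reactant at its lowest located minimum, by 2.0 kcal/mol.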